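As drawn, `[N-:3]=[N+:6]=[O:7].CC[CH:1]=[C:8](C)C>>CC[C@H:1]1[O:7][N:6]=[N:3][C:8]1(C)C` puts an ethyl group and one hydrogen on C1 and two methyl groups on C8, the two carbons of the alkene; C8 has no hydrogen. The other partner is an open chain of three atoms with no substituent, with N3 at one end, O7 at the other and N6 in the middle. N3 carries the formal negative charge and N6 the formal positive charge. Read across the arrow, O7 is bonded to C1 and N3 to C8. Two bonds form, O7-C1 and N3-C8, and a ring of five atoms closes through C1, O7, N6, N3 and C8. C1-C8 drops to a single bond, and O7-N6 drops to a single bond.

The step drawn here, read from left to right, is a 1,3-dipolar cycloaddition of nitrous oxide to an alkene.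

How high is the saddle point between these two ends? Can one number describe it, or does the answer depend on the kind of energy quoted and on the point from which the count starts?

The setting, unless another is named: electronic energy, ωB97M-V/def2-TZVP//B3LYP-D3(BJ)/def2-SVP, the gas phase, with a barrier measured from the separated molecules.

The saddle point carries a 28.1 kcal/mol barrier above the separated molecules, in electronic energy at ωB97M-V/def2-TZVP//B3LYP-D3(BJ)/def2-SVP in the gas phase.

What happens to this figure once the vibrations of the molecules enter? The first term to add is the zero-point energy, and the calculation arrives at a 29.0 kcal/mol barrier above the separated molecules, in electronic energy with zero-point energy at ωB97M-V/def2-TZVP//B3LYP-D3(BJ)/def2-SVP in the gas phase. The next kind of energy on the way is the enthalpy, which comes to a 28.1 kcal/mol barrier above the separated molecules, in enthalpy at ωB97M-V/def2-TZVP//B3LYP-D3(BJ)/def2-SVP in the gas phase.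

Where does the saddle point stand in free energy? The harmonic treatment places it at a 40.6 kcal/mol barrier above the separated molecules, in free energy (harmonic, 1 atm) at ωB97M-V/def2-TZVP//B3LYP-D3(BJ)/def2-SVP in the gas phase. With the low modes treated separately, the figure is a 40.4 kcal/mol barrier above the separated molecules, in free energy (low modes after Grimme, 1 atm) at ωB97M-V/def2-TZVP//B3LYP-D3(BJ)/def2-SVP in the gas phase.

One choice remains within the free energy. The standard state of a free energy for dissolved species is the reference concentration to which every species is referred, as a reference pressure serves for a gas. On the molar standard state, the harmonic treatment comes to a 38.7 kcal/mol barrier above the separated molecules, in free energy (harmonic, 1 M) at ωB97M-V/def2-TZVP//B3LYP-D3(BJ)/def2-SVP in the gas phase. The low-mode treatment on that same standard state comes to a 38.5 kcal/mol barrier above the separated molecules, in free energy (low modes after Grimme, 1 M) at ωB97M-V/def2-TZVP//B3LYP-D3(BJ)/def2-SVP in the gas phase.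

From where is the barrier counted? Counted from the complex of the two partners the barrier in electronic energy at B3LYP-D3(BJ)/def2-SVP in the gas phase is 4.8 kcal/mol higher than counted from the separated molecules. Keep basis-set superposition in mind: with a double-zeta basis, partners that sit close use each other's basis functions, so the complex and the saddle point both come out a few kcal/mol too low relative to the separated molecules.

Counted from the complex, the bare electronic energy comes to a 31.5 kcal/mol barrier above the complex of the two partners, in electronic energy at ωB97M-V/def2-TZVP//B3LYP-D3(BJ)/def2-SVP in the gas phase. The free energy with treated low modes on the molar standard state comes to a 33.6 kcal/mol barrier above the complex of the two partners, in free energy (low modes after Grimme, 1 M) at ωB97M-V/def2-TZVP//B3LYP-D3(BJ)/def2-SVP in the gas phase.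

Where does the step lead?

The step has a -12.0 kcal/mol reaction energy between the minima at the two ends of the path, in electronic energy at ωB97M-V/def2-TZVP//B3LYP-D3(BJ)/def2-SVP in the gas phase.

The calculation also finds a -5.1 kcal/mol reaction energy between the minima at the two ends of the path, in electronic energy at B3LYP-D3(BJ)/def2-SVP in the gas phase.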